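`c1ccc([C:7]#[N+:4][S-:8])cc1.COC(=O)CC[C:1]#[CH:9]>>COC(=O)CC[c:1]1[c:7](-c2ccccc2)[n:4][s:8][cH:9]1`

`c1ccc([C:7]#[N+:4][S-:8])cc1.FC(F)(F)OC[C:1]#[CH:9]>>FC(F)(F)OC[c:1]1[c:7](-c2ccccc2)[n:4][s:8][cH:9]1`

One class holds both reactions shown: taken from left to right as drawn, either one is a 1,3-dipolar cycloaddition of a nitrile sulfide to an alkyne.

The (methoxycarbonyl)methyl member and the trifluoromethoxy member share one partner: the nitrile sulfide with a phenyl group on C7, N4 in the middle and S8 at the end. Each member takes it up with a terminal alkyne, where C1 carries a side chain and C9 carries the hydrogen. Those two molecules make up the left-hand side of each reaction. The right-hand side is one molecule, built on a five-membered ring of three carbons, one nitrogen and one sulfur.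

Two new bonds close that ring. C7-C1 forms, joining the nitrile carbon to the inner alkyne carbon, and S8-C9 forms, joining the sulfur to the terminal carbon. C7-N4 and C1-C9 are triple bonds on the left-hand side and ring bonds on the right-hand side. In the ring, the phenyl group on C7 and the side chain on C1 stand on neighbouring atoms.

The change from one member to the other lies in that side chain. In both, a methylene carbon is bonded to C1. In the (methoxycarbonyl)methyl member, this methylene carries the (methoxycarbonyl)methyl group, a second methylene with the ester on it. In the trifluoromethoxy member, it carries the trifluoromethoxy group, attached through oxygen. On both sides of each reaction the changed group keeps that place, with the methylene carbon between it and C1.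

The four numbers rest on the structures optimised at B3LYP-D3(BJ)/def2-SVP; what is compared throughout is the electronic reaction energy in the gas phase; right-hand side less left-hand side, taken between the separate, relaxed molecules of the two sides: that is either member's reaction energy; which member has the lower, that is the more negative, reaction energy is said only for differences above 1.0 kcal/mol.

The (methoxycarbonyl)methyl member has a reaction energy of -64.7 kcal/mol at B3LYP/def2-SVP, the trifluoromethoxy member one of -73.0 kcal/mol: a difference of 8.3 kcal/mol, and the trifluoromethoxy member lies lower.

Taken at B3LYP-D3(BJ)/def2-SVP, the reaction energy is -78.6 kcal/mol in the (methoxycarbonyl)methyl member's case and -81.9 kcal/mol in the trifluoromethoxy member's; the trifluoromethoxy member's reaction energy is the lower of the two, by 3.3 kcal/mol.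

The difference, the trifluoromethoxy member's reaction energy less the (methoxycarbonyl)methyl member's, is what a formal exchange would cost or give: the trifluoromethoxy member's reaction forwards together with the (methoxycarbonyl)methyl member's backwards.

The step from B3LYP/def2-SVP to B3LYP-D3(BJ)/def2-SVP changes the reaction energy of the (methoxycarbonyl)methyl member by -13.9 kcal/mol and that of the trifluoromethoxy member by -8.9 kcal/mol: the difference goes from -8.3 kcal/mol to -3.3 kcal/mol, a change of 5.0 kcal/mol.

Within the class (434 counted pairs from 325 reactions), a pair's difference changes by a median of 0.3 kcal/mol, against 8.4 kcal/mol for a reaction energy alone, both as sizes; in eight pairs out of ten the change is 0.9 kcal/mol or less; a lower member is named at B3LYP/def2-SVP in 262 pairs; at B3LYP-D3(BJ)/def2-SVP that member stays lower in 212, gives way in none, and the call is too close in 50; the pairs counted for the class include this pair.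

If a pair is a new one of this class, the difference at B3LYP/def2-SVP is kept as the estimate at B3LYP-D3(BJ)/def2-SVP, with 0.9 kcal/mol either way covering eight cases out of ten; the ranking is kept in 212 of 262 ranked pairs; one reaction energy alone shifts by 8.4 kcal/mol in the median, at least double the 0.3 kcal/mol of a difference; agreement between the two settings is counted; the accuracy of either level is a separate matter.

Carried over unchanged, this pair's difference would be off by 5.0 kcal/mol, outside the 0.9 kcal/mol allowed; at B3LYP/def2-SVP as at B3LYP-D3(BJ)/def2-SVP, the lower reaction energy belongs to the trifluoromethoxy member.

How often such an estimate holds was counted on some computed cases of the class; for further cases it may hold less often.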